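How far does the barrier of this one step differ from one level of theory to another?

The ring of atoms in which the bonds change is the place to begin, and the step as drawn leads us to it: `C[C:7]([CH:4]=[CH2:3])=[CH2:9].CC[C:8]#[C:5]C(=O)OC>>CC[C:8]1=[C:5](C(=O)OC)[CH2:3][CH:4]=[C:7](C)[CH2:9]1`. At the saddle point the reacting atoms form a ring of six atoms: C3, C4, C7, C9, C8 and C5. Look at the two molecules on the left. One is a chain of four carbons, C3, C4, C7 and C9, with double bonds at its two ends and a methyl group on C7. The other holds the triple bond C5-C8, with a methyl ester group on C5 and an ethyl group on C8. Now read the right side. Two bonds form: C3-C5 is one new bond and C9-C8 is the other. C4-C7 rises to a double bond, C3-C4 drops to a single bond, and C7-C9 drops to a single bond. C5-C8 stands as a double bond in the product ring. As drawn, from left to right, this step is a Diels-Alder reaction with an alkyne as the dienophile. Turning an acyl group about its bond to the alkyne carbon can give more than one saddle point, and only one of them is given here, so its barrier is not shown to be the lowest; in a check of twelve reactions of ester and ketone alkynes (b3lyp-d3bj with def2-svp, three starts each, one group turned) two or three were found, the next about as high as the lowest on ten.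

The saddle point and the minima on both sides were optimised at B3LYP-D3(BJ)/def2-SVP, and every other level here is a single point on those geometries. What barrier does each of those levels give for this one saddle point? And how far does each stand from the value at the geometry's own level? The level is B3LYP-D3(BJ)/def2-SVP in the gas phase, the energies are given in electronic energy and a barrier is counted from the separated molecules, unless something else is named.

The geometry's own level gives a barrier of 15.2 kcal/mol in electronic energy above the separated molecules at B3LYP-D3(BJ)/def2-SVP in the gas phase. The first single point yields a barrier of 19.8 kcal/mol in electronic energy above the separated molecules at M06-2X/6-311+G(d,p)//B3LYP-D3(BJ)/def2-SVP in the gas phase. Its partner, with the same functional on a different basis set, arrives at a barrier of 21.3 kcal/mol in electronic energy above the separated molecules at M06-2X/def2-TZVP//B3LYP-D3(BJ)/def2-SVP in the gas phase. A different functional on the first of those basis sets brings a barrier of 21.1 kcal/mol in electronic energy above the separated molecules at ωB97X-D/6-311+G(d,p)//B3LYP-D3(BJ)/def2-SVP in the gas phase. The remaining single point returns a barrier of 15.9 kcal/mol in electronic energy above the separated molecules at PBE0-D3(BJ)/def2-TZVP//B3LYP-D3(BJ)/def2-SVP in the gas phase.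

Now the two ends of the step: what separates the starting molecules from the product at each level? The geometry's own level has a reaction energy that comes to -68.4 kcal/mol in electronic energy between the separate, relaxed molecules of the two sides at B3LYP-D3(BJ)/def2-SVP in the gas phase. In the same order as before, the calculation next has a reaction energy that comes to -64.5 kcal/mol in electronic energy between the separate, relaxed molecules of the two sides at M06-2X/6-311+G(d,p)//B3LYP-D3(BJ)/def2-SVP in the gas phase. After it stands a reaction energy that comes to -62.8 kcal/mol in electronic energy between the separate, relaxed molecules of the two sides at M06-2X/def2-TZVP//B3LYP-D3(BJ)/def2-SVP in the gas phase. The fourth entry is a reaction energy that comes to -66.4 kcal/mol in electronic energy between the separate, relaxed molecules of the two sides at ωB97X-D/6-311+G(d,p)//B3LYP-D3(BJ)/def2-SVP in the gas phase. The last one is a reaction energy that comes to -70.2 kcal/mol in electronic energy between the separate, relaxed molecules of the two sides at PBE0-D3(BJ)/def2-TZVP//B3LYP-D3(BJ)/def2-SVP in the gas phase.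

That leaves the second question, the distance of each barrier from the geometry's own level, taken in the same order. Going from B3LYP-D3(BJ)/def2-SVP to M06-2X/6-311+G(d,p)//B3LYP-D3(BJ)/def2-SVP, in electronic energy in the gas phase, raises the barrier, counted from the separated molecules, by 4.6 kcal/mol. Next, going from B3LYP-D3(BJ)/def2-SVP to M06-2X/def2-TZVP//B3LYP-D3(BJ)/def2-SVP, in electronic energy in the gas phase, raises the barrier, counted from the separated molecules, by 6.1 kcal/mol. For the third single point, going from B3LYP-D3(BJ)/def2-SVP to ωB97X-D/6-311+G(d,p)//B3LYP-D3(BJ)/def2-SVP, in electronic energy in the gas phase, raises the barrier, counted from the separated molecules, by 5.9 kcal/mol. Finally, going from B3LYP-D3(BJ)/def2-SVP to PBE0-D3(BJ)/def2-TZVP//B3LYP-D3(BJ)/def2-SVP, in electronic energy in the gas phase, moves the barrier, counted from the separated molecules, by 0.7 kcal/mol: the two values count as about the same.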